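Faced with `COC(=O)[C:7]#[N+:1][S-:5].C[C:2](C)=[CH:8]CC#N>>COC(=O)[C:7]1=[N:1][S:5][C@@H:8](CC#N)[C:2]1(C)C`, the forecaster pictured a linear dipole closing onto an alkene to give a five-membered ring.

The step drawn here, read from left to right, is a 1,3-dipolar cycloaddition of a nitrile sulfide to an alkene.

Partner A is `COC(=O)[C:7]#[N+:1][S-:5]`, which bears N1, S5 and C7, and partner B is `C[C:2](C)=[CH:8]CC#N`, which bears C2 and C8.

What do the drawn structures require? In partner A the nitrogen N1 carries a formal positive charge and the sulfur S5 a formal negative one, and C7 bears the ester group. In partner B, C2 bears two methyl groups, while C8 bears a hydrogen and a cyanomethyl arm. Two bonds form, C7-C2 and S5-C8. C7-N1 drops to a double bond and C2-C8 drops to a single bond.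

How high should the barrier be? The forecaster reasoned that a dipole of this kind would be reactive and would pay a small cost to distort. It expected the two methyl groups on C2 to give the alkene some electronic push, and it expected the cyanomethyl arm on C8 to take some of that back. The forecaster judged that the interaction would depend more on orbitals than on charges. It assumed that the complex of the two partners would do little to stabilise them. The forecaster concluded that the barrier above that complex should be low.

How long should the two contacts be at the saddle point? The forecaster reasoned that sulfur would be large and soft, and that its diffuse orbitals would let it bond from far away. It expected S5-C8 to be the longer contact. The forecaster reasoned that C2 would become a quaternary carbon bearing two methyl groups, and it expected that to make the approach of C7 harder.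

What should the saddle point look like as a whole? The forecaster expected the ring to be well organised there, so it judged the transition state to be central.

Now the contacts themselves. The optimised structures have a C7-C2 distance of 1.54 Å at the product end of the path and a C7-C2 distance of 2.27 Å at the transition state. The forecast of 2.30 Å for C7-C2 came out 0.03 Å too long, which counts as a hit.

The second new bond comes next, and here the calculation has an S5-C8 distance of 1.85 Å at the product end of the path and an S5-C8 distance of 2.72 Å at the transition state. The forecast of 2.40 Å for S5-C8 came out 0.32 Å too short.

How far have the bonds come at the saddle point? By bond order is meant the Wiberg bond order in the IAO basis, by charge the IAO charge, at B3LYP-D3(BJ)/def2-SVP. The new bonds show a C7-C2 bond order of 0.28 at the transition state and an S5-C8 bond order of 0.26. The multiple bonds of the two partners carry a C7-N1 bond order of 2.10 and a C2-C8 bond order of 1.56. C7-C2 stands at 30% of its change in bond order, and S5-C8 stands at 27% of its change in bond order. On average the two forming bonds stand at 28% of their change in bond order, and the computed structure has a synchronicity of 0.94 at the transition state. The path has a single stage. The blind forecast that the transition state would be central does not hold: the saddle point is early.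

What happens to the charge at the two ends of the sulfur-carbon contact? On the sulfur the calculation has a charge of -0.01 e on S5 at the reactant end of the path and a charge of 0.09 e on S5 at the transition state. On the alkene carbon it has a charge of -0.17 e on C8 at the reactant end of the path and a charge of -0.14 e on C8 at the transition state.

That leaves the energies. The level is ωB97M-V/def2-TZVP//B3LYP-D3(BJ)/def2-SVP in the gas phase and the energies are given in electronic energy with zero-point energy, unless something else is named; a barrier is counted from the complex of the two partners.

Which pairing of frontier orbitals stands closer? Here the gap from the HOMO of partner A to the LUMO of partner B at B3LYP-D3(BJ)/def2-SVP, 6.4 eV, is larger than the gap from the HOMO of partner B to the LUMO of partner A at B3LYP-D3(BJ)/def2-SVP, 4.7 eV.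

What does it cost to bring the partners into shape? The electronic distortion energy of partner A at B3LYP-D3(BJ)/def2-SVP in the gas phase, 16.0 kcal/mol, is larger than that of partner B, 8.3 kcal/mol. The 16.0 kcal/mol of electronic energy to distort partner A, the 8.3 kcal/mol of electronic energy to distort partner B and the electronic interaction energy of -19.4 kcal/mol between them add up to the barrier of 4.9 kcal/mol in electronic energy above the separated molecules at B3LYP-D3(BJ)/def2-SVP in the gas phase.

How do the two ends of the path compare? The ring closure comes with a -44.7 kcal/mol reaction energy in electronic energy with zero-point energy between the minima at the two ends of the path at ωB97M-V/def2-TZVP//B3LYP-D3(BJ)/def2-SVP in the gas phase.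

And how high is the climb on the way there? The saddle point stands at a barrier in electronic energy with zero-point energy above the complex of the two partners at ωB97M-V/def2-TZVP//B3LYP-D3(BJ)/def2-SVP in the gas phase that comes to 16.9 kcal/mol. The blind forecast of 13.0 kcal/mol for the barrier in electronic energy with zero-point energy above the complex of the two partners at ωB97M-V/def2-TZVP//B3LYP-D3(BJ)/def2-SVP in the gas phase came out 3.9 kcal/mol too low.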